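In `Clc1ccc(/[CH:8]=[CH:6]\[CH2:2][O:4][CH:5]=[CH2:9])cc1>>Clc1ccc([C@H:8]([CH2:9][CH:5]=[O:4])[CH:6]=[CH2:2])cc1`, a para-chlorophenyl ring sits on C8, and the other four reacting carbons carry only hydrogens besides the chain itself. As drawn, from left to right, this step is a Claisen-type [3,3]-sigmatropic rearrangement of an allyl vinyl or allyl aryl ether, sulfide or amine.

What is the molecule on the left? It is an open-chain ether. O4 links C2, a methylene group, to C5, the inner carbon of a vinyl group that ends in the methylene C9. On its other side, C2 is joined to C6, and C6 is doubly bonded to C8. That double bond is drawn cis: the aryl ring and C2 share one side of it. The reacting chain therefore runs C8, C6, C2, O4, C5, C9, with a carbon-carbon double bond at each end.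

Which bonds change between these atoms? C9-C8 forms, a new carbon-carbon single bond that joins the two ends of the chain. O4-C2 breaks, which cuts the ether link. C5-O4 rises to a double bond, and C2-C6 rises to a double bond. C9-C5 drops to a single bond, and C6-C8 drops to a single bond. At the saddle point the six reacting atoms form a ring with the shape of a boat.

What is new in the molecule on the right? C5 is now the carbon of an aldehyde, bearing one hydrogen and the doubly bonded O4. C6 and C2 make up a new terminal vinyl group. C8 now bears a hydrogen, the aryl ring, that vinyl group and the methylene C9, and it is a stereocentre, drawn with one configuration.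

Barriers from the reactant at its lowest located minimum, in electronic energy, in the gas phase, on geometries optimised at B3LYP-D3(BJ)/def2-SVP. Between B3LYP-D3(BJ)/def2-SVP and B3LYP-D3(BJ)/def2-TZVP this step's barrier moves by -2.0 kcal/mol: from 33.9 kcal/mol to 31.9 kcal/mol. Among the 2,091 steps of its class computed alike the median move is -1.3 kcal/mol; between -2.2 kcal/mol and -0.1 kcal/mol lie eight of ten: this step lies inside that span. Add the class's median to a barrier at B3LYP-D3(BJ)/def2-SVP: in eight of ten or more of these steps the sum lay within 1.2 kcal/mol of the barrier at B3LYP-D3(BJ)/def2-TZVP; on a next step of the class allow for as much. For this step too the sum came within the allowance: 32.6 kcal/mol, 0.7 kcal/mol from its barrier at B3LYP-D3(BJ)/def2-TZVP.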